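`CC(C)S[C:9]([O:6][CH2:8][CH:1]=[CH2:7])=[S:5]`

S5-C7 has to form and O6-C8 has to break, as drawn in `CC(C)S[C:9]([O:6][CH2:8][CH:1]=[CH2:7])=[S:5]>>CC(C)S[C:9](=[O:6])[S:5][CH2:7][CH:1]=[CH2:8]`. As drawn, from left to right, this step is a [3,3] rearrangement of an O-allylic thiono compound to the S-allylic thiolo compound, drawn as one step. The allylic chain leaves O6 through C8 and arrives on S5 through C7. Read off the drawing, C9-O6 rises to a double bond and S5-C9 drops to a single bond, while in the chain C8-C1 rises to a double bond and C1-C7 drops to a single bond. At the saddle point the reacting atoms form a ring of six atoms, arranged as a boat.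

How high does that saddle point stand above the reactant? How far does the figure move with the kind of energy, with the level of theory and with a solvent around the molecule? And where does the step end?

The setting, unless another is named: electronic energy, ωB97M-V/def2-TZVP//B3LYP-D3(BJ)/def2-SVP, the gas phase, with a barrier measured from the reactant at its lowest located minimum. Starting from the bare electronic energy, the calculation finds a 31.3 kcal/mol barrier at ωB97M-V/def2-TZVP//B3LYP-D3(BJ)/def2-SVP in the gas phase, in electronic energy, above the reactant at its lowest located minimum. Zero-point energy is the vibrational energy that a molecule keeps even at absolute zero. Counting it in, the climb stands at a 29.8 kcal/mol barrier at ωB97M-V/def2-TZVP//B3LYP-D3(BJ)/def2-SVP in the gas phase, in electronic energy with zero-point energy, above the reactant at its lowest located minimum. Enthalpy brings a 29.5 kcal/mol barrier at ωB97M-V/def2-TZVP//B3LYP-D3(BJ)/def2-SVP in the gas phase, in enthalpy, above the reactant at its lowest located minimum. Free energy comes next, with a 30.3 kcal/mol barrier at ωB97M-V/def2-TZVP//B3LYP-D3(BJ)/def2-SVP in the gas phase, in free energy (harmonic, 1 atm), above the reactant at its lowest located minimum. A change of standard state gives a 30.3 kcal/mol barrier at ωB97M-V/def2-TZVP//B3LYP-D3(BJ)/def2-SVP in the gas phase, in free energy (harmonic, 1 M), above the reactant at its lowest located minimum. The low modes handled after Grimme give a 30.2 kcal/mol barrier at ωB97M-V/def2-TZVP//B3LYP-D3(BJ)/def2-SVP in the gas phase, in free energy (low modes after Grimme, 1 atm), above the reactant at its lowest located minimum. With the standard state changed once again, the step carries a 30.2 kcal/mol barrier at ωB97M-V/def2-TZVP//B3LYP-D3(BJ)/def2-SVP in the gas phase, in free energy (low modes after Grimme, 1 M), above the reactant at its lowest located minimum.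

Now the level of theory, with the structures left as they are. On the geometries optimised at B3LYP-D3(BJ)/def2-SVP, the saddle point's and those of the minima on both sides, the barrier in electronic energy above the reactant at its lowest located minimum in the gas phase comes to 25.9 kcal/mol at B3LYP-D3(BJ)/def2-SVP, 24.5 kcal/mol at B3LYP-D3(BJ)/def2-TZVP, 27.7 kcal/mol at PBE0-D3(BJ)/def2-TZVP, 31.2 kcal/mol at ωB97X-D/def2-TZVP and 31.3 kcal/mol at ωB97M-V/def2-TZVP. Set against the geometry's own level, going from B3LYP-D3(BJ)/def2-SVP to B3LYP-D3(BJ)/def2-TZVP//B3LYP-D3(BJ)/def2-SVP, in electronic energy in the gas phase, lowers the barrier, counted from the reactant at its lowest located minimum, by 1.4 kcal/mol. Next in that comparison, going from B3LYP-D3(BJ)/def2-SVP to PBE0-D3(BJ)/def2-TZVP//B3LYP-D3(BJ)/def2-SVP, in electronic energy in the gas phase, raises the barrier, counted from the reactant at its lowest located minimum, by 1.8 kcal/mol. In the third comparison, going from B3LYP-D3(BJ)/def2-SVP to ωB97X-D/def2-TZVP//B3LYP-D3(BJ)/def2-SVP, in electronic energy in the gas phase, raises the barrier, counted from the reactant at its lowest located minimum, by 5.3 kcal/mol.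

The surroundings come last, in two continuum treatments of each of two solvents. Going from the gas phase to a conductor-like polarizable continuum model of acetonitrile at B3LYP-D3(BJ)/def2-SVP, in electronic energy, lowers the barrier, counted from the reactant at its lowest located minimum, by 1.8 kcal/mol. In the other treatment of that solvent, going from the gas phase to the SMD (solvation model based on density) continuum model of acetonitrile at B3LYP-D3(BJ)/def2-SVP, in electronic energy, lowers the barrier, counted from the reactant at its lowest located minimum, by 2.0 kcal/mol. For the second solvent, going from the gas phase to a conductor-like polarizable continuum model of toluene at B3LYP-D3(BJ)/def2-SVP, in electronic energy, moves the barrier, counted from the reactant at its lowest located minimum, by 1.0 kcal/mol: the two values count as about the same. In its other treatment, going from the gas phase to the SMD (solvation model based on density) continuum model of toluene at B3LYP-D3(BJ)/def2-SVP, in electronic energy, lowers the barrier, counted from the reactant at its lowest located minimum, by 1.1 kcal/mol.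

The step shows a -12.2 kcal/mol reaction energy at ωB97M-V/def2-TZVP//B3LYP-D3(BJ)/def2-SVP in the gas phase, in electronic energy, between the minima at the two ends of the path. The step has a -10.8 kcal/mol reaction energy at B3LYP-D3(BJ)/def2-SVP in the gas phase, in electronic energy, between the minima at the two ends of the path.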